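Which bonds have to be made and broken in `C[SiH:7](C)[CH2:2][C:6](c1ccc(F)cc1)=[O:8]>>C[SiH:7](C)[O:8][C:6](c1ccc(F)cc1)=[CH2:2]`? Si7-O8 forms and Si7-C2 breaks. One bond appears and one is lost, and both of them end on the silicon atom. Two further bonds change between the drawn structures: C2-C6 rises to a double bond and C6-O8 drops to a single bond.

The step drawn here, read from left to right, is a 1,3-shift of a silyl group from carbon to oxygen.

What is the molecule on the left? It is a ketone, `C[SiH:7](C)[CH2:2][C:6](=[O:8])c1ccc(F)cc1`. C6 is its carbonyl carbon and O8 its carbonyl oxygen. Besides O8, C6 carries two carbon neighbours: the methylene carbon C2 and a benzene ring with a fluorine atom in the para position. C2 bears two hydrogens and is joined to the silicon atom Si7. Si7 carries two methyl groups and one hydrogen, and its fourth bond goes to C2. O8 has no neighbour other than C6.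

What is the molecule on the right? It is a silyl enol ether, `[CH2:2]=[C:6]([O:8][SiH:7](C)C)c1ccc(F)cc1`. O8 now stands between C6 and Si7, and it has two neighbours. C2 is a terminal methylene carbon with its two hydrogens, and its only heavy neighbour is C6. C6 still bears the fluorinated benzene ring.

Which atoms connect the two ends of the shift? C2 and O8 are both joined to C6 in each drawn structure, so C6 is the atom between the place that Si7 leaves and the place that it reaches. C6 itself gains no neighbour and loses none.

What stays the same? Si7 has the two methyl groups and the hydrogen on both sides, and the fluorine and the six-membered benzene ring are also unchanged. Left and right hold the same atoms, and neither structure bears a formal charge, so one neutral molecule goes over into an isomer of itself.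

How far a bond has come means the share that it has made of its change in Wiberg bond order between the path's two ends; energies are electronic, at B3LYP-D3(BJ)/def2-SVP, in the gas phase, counted from the minimum at the reactant end of the path. 33.1 kcal/mol is the barrier, -5.0 kcal/mol the reaction energy. The saddle point has Si7-O8 at 1.96 Å (bond order 0.43) and Si7-C2 at 2.28 Å (bond order 0.39). There the two forming and breaking bonds have come 55% of their way on the mean; in its class, 56 steps computed alike, the median is 54% and eight of ten lie between 52% and 55%: this step lies at the upper edge of that span, within a point of its end. Cut in two at their median reaction energy, -7.7 kcal/mol, these steps stand so: the more downhill half has its saddle points at a median of 54%, the other half at 54%: within a point of each other: in this class the two halves do not part; this step is of the less downhill half. The 116 classes computed alike, cut in three by their median reaction energies: in the most downhill third (-107.7 kcal/mol to -31.9 kcal/mol) the classes' saddle points lie at a median of 27%, in the middle third at 40%, in the third at the uphill end (-6.0 kcal/mol to +37.8 kcal/mol) at 51%; this step's class, at -7.7 kcal/mol, is of the middle third; for related steps textbooks know this direction, the more downhill the earlier the saddle point, as the Hammond postulate. Within 2 points of the median of this step's class: there lie eight of ten or more of its steps, and so much a next step of the class has to allow for.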